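I start where the forecaster stood. It could see the structures, the bonds that change and what was asked. It could see no number from the calculation. I write the step down: `C/[N:4]=[C:6](\c1c(F)c(F)c(F)c(F)c1F)[O:3][C:7](C)=O>>C[N:4]([C:6](c1c(F)c(F)c(F)c(F)c1F)=[O:3])[C:7](C)=O`.

The step drawn here, read from left to right, is a Mumm rearrangement.

I read the left side atom by atom. N4 carries a methyl group and is double-bonded to C6. C6 also carries O3 and the pentafluorophenyl ring. Each of the five other ring carbons bears a fluorine. O3 is joined to C7, the carbon of the acetyl group. Now the right side. N4 has three neighbours: the methyl carbon, C6 and C7. O3 has only C6 left as a neighbour. C7 keeps its methyl group and its carbonyl oxygen on both sides. So N4-C7 forms and O3-C7 breaks. C6-O3 rises to a double bond. C6-N4 drops to a single bond. I commit to that bookkeeping and move on.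

Now the forecaster's reasoning, as I retell it. The forecaster reasoned that N4 would attack C7 and that O3-C7 would lengthen in the same passage. The forecaster pictured a tight cyclic transition state through N4, C6, O3 and C7. The pentafluorophenyl ring should draw density away from N4 and should make it a poorer nucleophile. The forecaster expected that to raise the barrier. The same ring might steady negative charge on O3, and that would offset part of the rise. The forecaster judged the tight cyclic passage to be the main cost, with no base or solvent to assist. The pull toward the product should temper the barrier a little. For the geometry, the forecaster expected C7 to sit roughly midway between N4 and O3. N4-C7 should be somewhat longer than O3-C7 at the transition state. The forecaster concluded that making and breaking would be nearly balanced, and that the transition state would be central.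

Time to open the calculation. I take the bond that breaks, since its two ends are the easiest thing to picture. The calculation has O3-C7 at 1.40 Å at the reactant end of the path and O3-C7 at 1.79 Å at the transition state.

The forecast of 1.85 Å for O3-C7 was 0.06 Å too long, which counts as a hit.

Now the bond that forms. The optimised saddle point has N4-C7 at 1.93 Å.

The forecast of 1.95 Å for N4-C7 was 0.02 Å too long, which counts as a hit.

The path ends with N4-C7 at 1.43 Å at the product end of the path.

Lengths are settled, and I want the electrons next. For what follows, bond orders are Wiberg bond orders in the IAO basis and charges are IAO charges, at B3LYP-D3(BJ)/def2-SVP. The two bonds at the migrating carbon carry an N4-C7 bond order of 0.40 at the transition state and an O3-C7 bond order of 0.45. The two bonds at the far carbon carry a C6-O3 bond order of 1.30 and a C6-N4 bond order of 1.57.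

Charges, one atom at a time. The oxygen end of the shift has O3 with a charge of -0.32 e at the reactant end of the path and O3 with a charge of -0.43 e at the transition state. The nitrogen end has N4 with a charge of -0.30 e at the reactant end of the path and N4 with a charge of -0.27 e at the transition state. The migrating carbon has C7 with a charge of 0.53 e at the reactant end of the path and C7 with a charge of 0.51 e at the transition state.

How far have the two bonds come? N4-C7 stands at 38% of its change in bond order, and O3-C7 stands at 53% of its change in bond order. The two forming and breaking bonds have made 46% of their change in bond order on average. The saddle point also carries a synchronicity of 0.83 at the transition state. The blind forecast that the transition state would be central holds: the saddle point is central.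

That leaves the energies. The level is ωB97M-V/def2-TZVP//B3LYP-D3(BJ)/def2-SVP in the gas phase and the energies are given in electronic energy, unless something else is named; a barrier is counted from the reactant at its lowest located minimum. For the whole step, the calculation arrives at a -13.7 kcal/mol reaction energy in electronic energy between the separate, relaxed molecules of the two sides at ωB97M-V/def2-TZVP//B3LYP-D3(BJ)/def2-SVP in the gas phase.

Next I try the continuum media, one model at a time. Going from the gas phase to a conductor-like polarizable continuum model of toluene at B3LYP-D3(BJ)/def2-SVP, in electronic energy, moves the barrier, counted from the reactant at its lowest located minimum, by 0.3 kcal/mol, which counts as about the same. Then the other model of that medium. Going from the gas phase to the SMD (solvation model based on density) continuum model of toluene at B3LYP-D3(BJ)/def2-SVP, in electronic energy, lowers the barrier, counted from the reactant at its lowest located minimum, by 1.6 kcal/mol. Now the second medium. Going from the gas phase to a conductor-like polarizable continuum model of acetonitrile at B3LYP-D3(BJ)/def2-SVP, in electronic energy, moves the barrier, counted from the reactant at its lowest located minimum, by 0.6 kcal/mol, which counts as about the same. One model remains. Going from the gas phase to the SMD (solvation model based on density) continuum model of acetonitrile at B3LYP-D3(BJ)/def2-SVP, in electronic energy, lowers the barrier, counted from the reactant at its lowest located minimum, by 1.3 kcal/mol.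

Last comes the height of the climb itself, method by method. On the geometries optimised at B3LYP-D3(BJ)/def2-SVP, the saddle point's and those of the minima on both sides, the barrier in electronic energy above the reactant at its lowest located minimum in the gas phase comes to 20.2 kcal/mol at B3LYP-D3(BJ)/def2-SVP, 25.2 kcal/mol at M06-2X/6-31G(d), 24.8 kcal/mol at M06-2X/def2-TZVP, 19.7 kcal/mol at PBE0-D3(BJ)/def2-TZVP and 22.5 kcal/mol at ωB97M-V/def2-TZVP. The blind forecast of 29.0 kcal/mol for the barrier in electronic energy above the reactant at its lowest located minimum at ωB97M-V/def2-TZVP//B3LYP-D3(BJ)/def2-SVP in the gas phase was 6.5 kcal/mol too high.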